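Notes to self. Bonds to settle in `N/[C:7](=[CH:1]\O)[CH2:6]N.[NH:2]=[CH2:4]>>N/[C:7]([CH:1](O)[CH2:4][NH2:2])=[CH:6]/N`: C1-C4 and N2-H6 form, C6-H6 breaks. By its class are meant the steps of two public data sets, computed anew, that share its pattern of bonds formed, broken and changed in order between the same elements.

Now what goes in. The first molecule is a chain of three carbons, C1, C7 and C6, with a double bond between C1 and C7. C1 bears a hydroxyl group and one hydrogen. C7 bears an amino group and no hydrogen. C6 bears an amino group and two hydrogens, and one of those two is H6. The second molecule is methanimine: C4 carries two hydrogens and is double-bonded to N2, which carries one hydrogen. Neither molecule has a ring as drawn, and no atom in the step carries a formal charge.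

Three more bonds change in order, going by the drawings: C1-C7 drops to a single bond, C7-C6 rises to a double bond, and C4-N2 drops to a single bond. So H6 leaves carbon C6 and ends up on nitrogen N2, while the carbon end of the imine attaches to C1. At the saddle point the reacting atoms form a ring of six atoms: C1, C7, C6, H6, N2 and C4.

New in the product: C1 is now a saturated carbon with its hydroxyl group, one hydrogen, C7 and C4. C4 is a methylene carbon between C1 and N2, and N2 is a primary amino group that holds the former H6. The double bond now joins C7, with its amino group, to C6, which keeps its amino group and one hydrogen.

Electronic energies in the gas phase, barriers from the separated molecules; both levels on geometries from B3LYP-D3(BJ)/def2-SVP. The barrier of this step: 27.6 kcal/mol at M06-2X/def2-TZVP; 29.0 kcal/mol at ωB97M-V/def2-TZVP; the move, +1.4 kcal/mol. The class's own record, 52 steps computed alike: a median move of +1.4 kcal/mol, eight of ten from +0.3 kcal/mol to +2.1 kcal/mol: this step lies inside that span. A next step of this class computed alike: its barrier at M06-2X/def2-TZVP plus the class's median, give or take 1.1 kcal/mol, is what to expect at ωB97M-V/def2-TZVP: it held in eight of ten or more of these steps. For this step too the sum came within the allowance: 29.0 kcal/mol, 0.0 kcal/mol from its barrier at ωB97M-V/def2-TZVP; with nothing added the two barriers lie 1.4 kcal/mol apart; this step is one of the 52 steps counted.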